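`O=[C:2]1[CH:1]=[C:8](Cl)[C@@H:9]1c1ccncc1`

A: Start with the groups. C8 carries a chlorine, C9 carries a hydrogen and a pyridine ring joined through the carbon opposite its nitrogen, and C2 is the carbonyl carbon, bonded to both C1 and C9. The whole change is `O=[C:2]1[CH:1]=[C:8](Cl)[C@@H:9]1c1ccncc1>>O=[C:2]=[CH:1]/[C:8](Cl)=[CH:9]\c1ccncc1`.

B: What has to happen to the bonds?

A: The reactant is a four-membered ring running through C1, C2, C8 and C9. C2-C9 breaks, and that is the one bond lost. C2-C1 rises to a double bond, C8-C9 rises to a double bond, and C1-C8 drops to a single bond. The chlorine stays on C8, the pyridine ring stays on C9, and C2 ends up with double bonds to oxygen and to C1. As drawn, from left to right, this step is an electrocyclic ring opening of a cyclobutenone to a vinylketene.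

B: Where do the structures come from?

A: The saddle point and the minima on both sides were optimised at B3LYP-D3(BJ)/def2-SVP, in the gas phase. Every other level is a single point on those structures.

B: Then I have three questions. How high is the barrier at the geometry's own level? What do the other levels give for this saddle point? And how do the two sides of the reaction compare in energy?

A: Barriers are counted from the reactant at its lowest located minimum; unless something else is named they are given in electronic energy, in the gas phase, at B3LYP-D3(BJ)/def2-SVP. On that footing the step has a 21.9 kcal/mol barrier in electronic energy above the reactant at its lowest located minimum at B3LYP-D3(BJ)/def2-SVP in the gas phase.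

B: And with the dispersion term left out of the energy?

A: That single point comes to a 22.5 kcal/mol barrier in electronic energy above the reactant at its lowest located minimum at B3LYP/def2-SVP//B3LYP-D3(BJ)/def2-SVP in the gas phase.

B: Now the other basis set.

A: Then the step has a 20.4 kcal/mol barrier in electronic energy above the reactant at its lowest located minimum at B3LYP-D3(BJ)/def2-TZVP//B3LYP-D3(BJ)/def2-SVP in the gas phase.

B: And the two remaining levels?

A: The next single point gives a 25.0 kcal/mol barrier in electronic energy above the reactant at its lowest located minimum at PBE0-D3(BJ)/def2-SVP//B3LYP-D3(BJ)/def2-SVP in the gas phase. The final one, with another functional and another basis set at once, gives a 26.1 kcal/mol barrier in electronic energy above the reactant at its lowest located minimum at ωB97M-V/def2-TZVP//B3LYP-D3(BJ)/def2-SVP in the gas phase.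

B: Now the two sides of the reaction, level by level.

A: The step comes with a -6.1 kcal/mol reaction energy in electronic energy between the separate, relaxed molecules of the two sides at B3LYP-D3(BJ)/def2-SVP in the gas phase. Next stands a -6.3 kcal/mol reaction energy in electronic energy between the separate, relaxed molecules of the two sides at B3LYP/def2-SVP//B3LYP-D3(BJ)/def2-SVP in the gas phase, and beside it a -7.9 kcal/mol reaction energy in electronic energy between the separate, relaxed molecules of the two sides at B3LYP-D3(BJ)/def2-TZVP//B3LYP-D3(BJ)/def2-SVP in the gas phase. The two remaining levels give a -1.2 kcal/mol reaction energy in electronic energy between the separate, relaxed molecules of the two sides at PBE0-D3(BJ)/def2-SVP//B3LYP-D3(BJ)/def2-SVP in the gas phase and a -2.5 kcal/mol reaction energy in electronic energy between the separate, relaxed molecules of the two sides at ωB97M-V/def2-TZVP//B3LYP-D3(BJ)/def2-SVP in the gas phase.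

B: What are the differences in the barrier against the geometry's own level, in the same order?

A: For the dispersion term alone, at B3LYP-D3(BJ)/def2-SVP, in electronic energy, the D3(BJ) dispersion term moves the barrier, counted from the reactant at its lowest located minimum, by 0.5 kcal/mol, which counts as about the same. For the basis set, set against B3LYP-D3(BJ)/def2-SVP, B3LYP-D3(BJ)/def2-TZVP//B3LYP-D3(BJ)/def2-SVP lowers the barrier, counted from the reactant at its lowest located minimum, by 1.5 kcal/mol, both in electronic energy in the gas phase.

B: And the other two levels?

A: For the first of them, set against B3LYP-D3(BJ)/def2-SVP, PBE0-D3(BJ)/def2-SVP//B3LYP-D3(BJ)/def2-SVP raises the barrier, counted from the reactant at its lowest located minimum, by 3.1 kcal/mol, both in electronic energy in the gas phase. For the second, set against B3LYP-D3(BJ)/def2-SVP, ωB97M-V/def2-TZVP//B3LYP-D3(BJ)/def2-SVP raises the barrier, counted from the reactant at its lowest located minimum, by 4.2 kcal/mol, both in electronic energy in the gas phase.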